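`CC(C)[C@@H]1Cc2o/c(=N\c3ccc(F)cc3)sc2[C:8](=[O:6])C1.[MnH:3]<-1<-2(<-[C-]#[O+])(<-[P:1](C(C)C)(C(C)C)CC[NH:7]1CC[P:2]2(C(C)C)C(C)C)<-[C-]#[O+]`

We begin with the organic partner, a ketone: C8 carries O6 inside a six-membered ring with an isopropyl group, and that ring is fused to a five-membered ring holding oxygen and sulfur, whose imine nitrogen bears a fluorophenyl group. The drawing gives this ketone a place of its own beside the manganese complex.

`CC(C)[C@@H]1Cc2o/c(=N\c3ccc(F)cc3)sc2[C:8](=[O:6])C1.[MnH:3]<-1<-2(<-[C-]#[O+])(<-[P:1](C(C)C)(C(C)C)CC[NH:7]1CC[P:2]2(C(C)C)C(C)C)<-[C-]#[O+]>>CC(C)[C@@H]1Cc2o/c(=N\c3ccc(F)cc3)sc2[C@H:8]([O-:6])C1.[Mn+:3]<-1<-2(<-[C-]#[O+])(<-[P:2](CC[NH:7]1CC[P:1]2(C(C)C)C(C)C)(C(C)C)C(C)C)<-[C-]#[O+]`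

A neural network potential named OrbMol v2 produced both energies and geometries. At the start Mn3 holds two carbon monoxide ligands and an amine pincer with two diisopropylphosphino arms. The same metal also bears H3, while N7 carries H7. At the start the two drawn molecules lie together as a single complex. The step is the shift of a hydride from a pincer complex of manganese to a carbonyl group, as far as the ion pair. By the drawing, C8-H3 forms while Mn3-H3 breaks. H3 is the atom that travels, and H7 stays on N7 in both drawings, with O6 an anion and the manganese a cation in the end form. The complex was computed as a singlet throughout.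

What happens to H3 on its way from Mn3 to C8? Does H7 already reach O6 at the saddle point? Where does H3 finish, and what holds O6? What does the step cost?

Before the step, H3 sits on Mn3 as a hydride, and C8 and O6 share a carbonyl. No bond lengths are given for the start and the end, as too few were checked. C8-H3 is 1.57 Å in the transition state, and Mn3-H3 is 1.74 Å at the saddle point. The angle Mn3-H3-C8 is 150° at the transition state, and O6-C8 is 1.25 Å at the transition state. O6···H7 is 2.13 Å at the saddle point, and N7-H7 comes to 1.02 Å in the transition state. Mn3-N7 measures 2.15 Å at the transition state, and Mn3-P1 measures 2.28 Å at the saddle. Mn3-P2 stands at 2.31 Å at the transition state. The step ends at an ion pair, in which O6 is held by H7 on N7. At the end H3 still bridges to Mn3, a contact that is not drawn.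

OrbMol v2 approximates ωB97M-V/def2-TZVPD, and a small network taught at this level on like steps corrected its electronic energies. The electronic energies hold no zero-point energy, while a hydrogen moves in this step. Counting starts at the starting form, in gas-phase electronic energy. The climb reaches a saddle point 12.7 kcal/mol above the start. Just one starting conformer and arrangement of the partners was followed. The second minimum sits 10.3 kcal/mol above the first, leaving a barrier of 2.4 kcal/mol for the way back. One barrier of the step, forward or back, lies near the error of the method. The remaining steps of the cycle were not computed.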